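The forecaster had the drawn structures in front of it, along with the bonds that change, the level of theory and the medium. It had no number from the calculation: no barrier, no length and no charge. The reaction on the page is `Fc1ccc([C:3]#[N+:4][CH2-:7])cc1.C/[CH:6]=[CH:5]\OC(F)(F)F>>C[C@H:6]1[C:3](c2ccc(F)cc2)=[N:4][CH2:7][C@H:5]1OC(F)(F)F`. The step drawn here, read from left to right, is a 1,3-dipolar cycloaddition of a nitrile ylide to an alkene. Here partner A is `[CH2-:7][N+:4]#[C:3]c1ccc(F)cc1`, which bears C3, N4 and C7, and partner B is `C/[CH:6]=[CH:5]\OC(F)(F)F`, which bears C5 and C6. In partner A, C3 carries the fluorophenyl ring, C7 is the methylene end and N4 sits between them. In partner B, C5 carries the trifluoromethoxy group and C6 carries the methyl group. C3-C6 and C7-C5 are the two new bonds, and they close a five-membered ring with N4 in it.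

The forecaster reasoned that C7 would be the main seat of the negative charge on the dipole. It reasoned that C3 would be the more electrophilic end, which is probably mistaken: in a nitrile ylide of this kind, that carbon is usually the nucleophilic end. The forecaster thought the alkene would be only mildly polarized. The forecaster assumed the aryl group on C3 and the methyl group on C6 would make that end the harder one to join. The forecaster expected C7-C5 to be the shorter forming bond at the transition state, and it expected C3-C6 to be the longer one. The forecaster expected the step to release a great deal of energy, and it reasoned that this should place the transition state early. The forecaster thought the loss of translational and rotational entropy should add a penalty to the free-energy barrier.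

Now to the saddle point itself, as the calculation has it. The path has a single stage. A chemist looks at the two contacts one at a time. Start with the carbon that carries the methyl group: the optimised structure has C3-C6 at 2.40 Å at the transition state. The forecast of 2.48 Å for C3-C6 proved 0.08 Å too long, which counts as a hit. On the side of the oxygen-bearing carbon, the calculation finds C7-C5 at 2.44 Å. The forecast of 2.22 Å for C7-C5 proved 0.22 Å too short. C3-C6 at the transition state, 2.40 Å, is shorter than C7-C5, 2.44 Å. For scale, the path closes with C3-C6 at 1.53 Å at the product end of the path and C7-C5 at 1.54 Å.

Bond orders are Wiberg bond orders in the IAO basis and charges are IAO charges, at B3LYP-D3(BJ)/def2-SVP. How far have the bonds come by this point? The saddle point shows C3-C6 with a bond order of 0.25 at the transition state and C7-C5 with a bond order of 0.24. On the partners' own bonds, it shows C6-C5 with a bond order of 1.63 and C7-N4 with a bond order of 1.46. The two forming bonds have made 25% of their change in bond order on average. C3-C6 and C7-C5 are about equally far along at the transition state. The blind forecast that the transition state would be early holds: the saddle point is early. Charge has moved between the two molecules as well. Partner A has given up 0.13 e of charge at the transition state, and partner B has taken up 0.13 e of charge at the transition state.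

Now the cost. Unless something else is named, barriers are counted from the separated molecules and given in free energy (harmonic, 1 atm), in the gas phase, at ωB97M-V/def2-TZVP//B3LYP-D3(BJ)/def2-SVP. Bending the two molecules into their saddle-point shapes takes energy, and the electronic distortion energy of partner B at B3LYP-D3(BJ)/def2-SVP in the gas phase, 7.1 kcal/mol, is smaller than that of partner A, 11.5 kcal/mol. Against that stands an electronic interaction energy of -13.5 kcal/mol between the two distorted partners at the transition state at B3LYP-D3(BJ)/def2-SVP in the gas phase. The step as a whole comes out at a -56.6 kcal/mol reaction energy between the separate, relaxed molecules of the two sides, in free energy (harmonic, 1 atm) at ωB97M-V/def2-TZVP//B3LYP-D3(BJ)/def2-SVP in the gas phase. For the climb itself, the calculation gives a 21.8 kcal/mol barrier above the separated molecules, in free energy (harmonic, 1 atm) at ωB97M-V/def2-TZVP//B3LYP-D3(BJ)/def2-SVP in the gas phase. The blind forecast of 20.0 kcal/mol for the barrier in free energy (harmonic, 1 atm) above the separated molecules at ωB97M-V/def2-TZVP//B3LYP-D3(BJ)/def2-SVP in the gas phase proved 1.8 kcal/mol too low, which counts as a hit.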